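A: How high is the barrier in this step?

B: Take the drawing first, then the figure.

`[Rh+2:5]<-1<-2<-3<-4([O:4]C(C(C)(C)C)=[O:1])(<-[n:2]5c6c(nc(c5-c5[cH:3]c(ccc5)O)-c5cccc(O)c5)cccc6)<-[cH]5[cH]4[cH-]1[cH]2[cH]35>>[Rh+2:5]<-1<-2<-3<-45(<-[cH]6[cH-]1[cH]2[cH]3[cH]46)(<-[O:4]=C([OH:1])C(C)(C)C)<-[n:2]1c(c(-c2cc(O)ccc2)nc2ccccc21)-c1[c:3]5c(ccc1)O`

A: What happens there?

B: What happens here is a carbon-hydrogen cleavage at rhodium in which a bound carboxylate takes the hydrogen.

A: Where do the figures come from?

B: Behind both geometries and energies stands a neural network potential, OrbMol v2.

A: How do I read the marks around the metal?

B: Arrows in the drawing mark ligand atoms that lend electrons to the metal, and neighbouring carbons with arrows are held side-on as one unit.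

A: What holds on to rhodium?

B: The ligands of Rh5 at the start include cyclopentadienyl and pivalate. Through O4 the pivalate reaches Rh5, and O1 sits on the same carbon as O4. N2 of the quinoxaline also reaches Rh5. The ring carbon beside N2 bears a hydroxyphenyl group, in which C3 carries H3 and stands beside the carbon with the hydroxy group.

A: What about C3 itself?

B: Though it is not drawn, at the start C3 is in contact with Rh5.

A: Which bonds change?

B: By the drawing, Rh5-C3 and H3-O1 form, and C3-H3 breaks. In the final form, C3, N2 and Rh5 share a metallacycle, and O4 stays on the metal as the carbonyl oxygen of pivalic acid.

A: What is the form at the outset?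

B: The start is the form with one arm of the carboxylate free, and the cost of getting there from the chelate is not counted. The complex holds one positive charge in all, and the counterion was left out.

A: Did anyone call the outcome beforehand?

B: The forecaster saw the structures, the kind of step and a remark on the starting form, and no number. It judged the start already primed, with the C3-H3 bond resting against the cationic metal and the free oxygen O1 pointing at H3, so that only the proton shift remained to be paid for. It reasoned that an electrophilic rhodium and a fairly basic pivalate, passing the proton through a comfortable ring, pointed to a low barrier. It took the unsubstituted ring as leaving the metal open and electron-hungry, and it let the crowding and the electron push of the hydroxy group beside C3 cancel. It counted the strong rhodium-aryl bond in the new metallacycle, with the acid still held through O4, as making the step moderately downhill. At the saddle point it pictured the Rh5-C3 bond almost complete and the proton about midway, a little nearer carbon.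

A: What corrected the energies?

B: OrbMol v2 was fitted to ωB97M-V/def2-TZVPD; a small network taught at that level on like steps corrected the electronic energies.

A: What does that leave out?

B: Zero-point energy is left out of the electronic energies, while a hydrogen moves in this step.

A: How high, then?

B: The measure is gas-phase electronic energy, from the first minimum. The computation gives a 4.2 kcal/mol barrier. One initial conformer underlies the barrier. On the barrier the forecaster gave 7.0 kcal/mol, which is 2.8 kcal/mol too high.

A: And the whole step in energy?

B: Counted from the start, the final form is 11.8 kcal/mol lower. The guess for the end minus the start, -6.0 kcal/mol, ended up 5.8 kcal/mol too high.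

A: What of the geometry?

B: At the outset Rh5-C3 is 2.41 Å, at the top 2.18 Å, at the finish 2.03 Å. For Rh5-C3 at the saddle point the forecast came to 2.17 Å, 0.01 Å too short.

A: And the hydrogen?

B: C3-H3 is 1.09 Å at the outset and 1.26 Å at the top. On C3-H3 in the transition state the forecaster said 1.34 Å, which is 0.08 Å too long. H3-O1 is 1.39 Å at the top and 0.98 Å at the finish. The angle C3-H3-O1 measures 168° at the top.

A: And the rest of the metal's surroundings?

B: Rh5-O4 is 2.02 Å at the outset, 2.06 Å at the top and 2.13 Å at the finish. The angle N2-Rh5-C3 passes from 77° at the top to 78° at the finish. The angle O4-Rh5-C3 measures 98° at the top.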